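`COC[C:3]1=[CH:9][C@H:1]2[CH2:7][CH2:11][C@@H:5]1[C:2](C#N)=[C:4]2C#N`

Two bonds have to be broken, C1-C7 and C5-C11, and none has to be made between atoms that stand apart in the reactant, as the labelled reaction shows: `COC[C:3]1=[CH:9][C@H:1]2[CH2:7][CH2:11][C@@H:5]1[C:2](C#N)=[C:4]2C#N>>COC[c:3]1[cH:9][cH:1][c:4](C#N)[c:2](C#N)[cH:5]1.[CH2:7]=[CH2:11]`. The step drawn here, read from left to right, is a retro-Diels-Alder loss of an alkene from a bicyclooctadiene to an arene.

The reactant is a cage of eight carbons with two bridgehead atoms, C1 and C5, each bearing one hydrogen. Three bridges of two carbons run between these bridgeheads. In the first, C9 is attached to C1 and C3 to C5, and C9-C3 is drawn as a double bond. In the second, C4 is attached to C1 and C2 to C5, and C2-C4 is also drawn as a double bond. In the third, C7 is attached to C1 and C11 to C5, and C7-C11 is drawn as a single bond. Any two bridges make a six-membered ring with the bridgeheads, so the cage holds three such rings.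

C3 carries a methoxymethyl group and C9 carries one hydrogen. C2 and C4 each carry a cyano group. C7 and C11 are plain methylene carbons with no substituent.

C1-C7 and C5-C11 break, and the third bridge leaves as ethylene, in which C7-C11 rises to a double bond. The six carbons left behind make a new benzene ring. C1-C9, C1-C4, C3-C5 and C5-C2 gain double-bond character, and C9-C3 and C2-C4 become ring bonds of that benzene.

Counted from the reactant at its lowest located minimum: electronic energies, gas phase, geometries from B3LYP-D3(BJ)/def2-SVP throughout. The barrier of this step: 31.4 kcal/mol at B3LYP-D3(BJ)/def2-SVP; 28.6 kcal/mol at B3LYP-D3(BJ)/def2-TZVP; the move, -2.8 kcal/mol. Among the 78 steps of its class computed alike the median move is -2.5 kcal/mol; between -2.8 kcal/mol and -2.1 kcal/mol lie eight of ten: this step lies at the lower edge of that span. The barrier at B3LYP-D3(BJ)/def2-SVP with the class's median added came within 0.4 kcal/mol of the barrier at B3LYP-D3(BJ)/def2-TZVP in eight of ten or more of these steps: allow for as much on a next step of the class. Tried on this step: 28.9 kcal/mol expected, 28.6 kcal/mol found at B3LYP-D3(BJ)/def2-TZVP: off by 0.3 kcal/mol, inside the allowance. This step's barrier is better taken from ωB97M-V/def2-TZVP, which on the same geometries gives 37.2 kcal/mol.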